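`COC[N:1]=[N+:3]=[N-:7].C/[CH:2]=[CH:4]/[N+](=O)[O-]>>COC[N:1]1[N:3]=[N:7][C@@H:4]([N+](=O)[O-])[C@@H:2]1C`

`C[N:1]=[N+:3]=[N-:7].C/[CH:2]=[CH:4]/[N+](=O)[O-]>>C[N:1]1[N:3]=[N:7][C@@H:4]([N+](=O)[O-])[C@@H:2]1C`

Taken from left to right as drawn, each of the two reactions is a 1,3-dipolar cycloaddition of an azide to an alkene.

One group separates these two reactions: the group on N1 is methoxymethyl in the methoxymethyl member and methyl in the methyl member. On the left-hand side of each reaction stand two molecules: an azide, its three nitrogens running N1, N3, N7, and an alkene whose C2-C4 double bond has a methyl group on C2 and a nitro group on C4. The alkene is the same in both members. On the right-hand side stands one molecule, a five-membered ring built from N1, N3, N7, C4 and C2. The ring has two bonds that the left-hand side lacks: N1-C2 forms and N7-C4 forms, and these join the two ends of the azide to the two alkene carbons. No atom leaves. C2-C4 drops to a single bond, and N1-N3 drops to a single bond. The changed group sits directly on N1, an atom whose bonds change, on both sides of each reaction: on the end nitrogen of the azide at the left, on a ring nitrogen at the right. In the methoxymethyl member, a methylene carbon on N1 carries the methoxy oxygen, one carbon away from N1.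

Which member has the lower, that is the more negative, reaction energy is said only for differences above 1.0 kcal/mol; neither the level nor the medium changes: each number is a reaction energy at B3LYP-D3(BJ)/def2-SVP in the gas phase; either member's reaction energy is a difference between the separate, relaxed molecules of the two sides: right-hand side less left-hand side; neither kind of energy has structures of its own: structures and harmonic frequencies are those of B3LYP-D3(BJ)/def2-SVP; the zero-point-corrected energy of a molecule is its electronic energy together with what its harmonic vibrations hold at absolute zero.

The methoxymethyl member has a reaction energy of -28.8 kcal/mol in electronic energy, the methyl member one of -26.3 kcal/mol; the methoxymethyl member's reaction energy is the lower of the two, by 2.5 kcal/mol.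

In the zero-point-corrected energy the methoxymethyl member shows a reaction energy of -24.6 kcal/mol, the methyl member one of -22.2 kcal/mol: the methoxymethyl member is lower in reaction energy by 2.4 kcal/mol.

The difference, the methyl member's reaction energy less the methoxymethyl member's, is what a formal exchange would cost or give: the methyl member's reaction forwards together with the methoxymethyl member's backwards.

The methoxymethyl member's reaction energy shifts by +4.2 kcal/mol between electronic energy and the zero-point-corrected energy; the methyl member's shifts by +4.1 kcal/mol; the difference was +2.5 kcal/mol and becomes +2.4 kcal/mol: a change of 0.1 kcal/mol.

From 758 reactions of this class 837 pairs were formed and counted: signs aside, the median is 4.0 kcal/mol for a reaction energy's shift and 0.2 kcal/mol for a difference's change, and 0.4 kcal/mol bounds the change in eight pairs out of ten; a lower member can be named in electronic energy in 574 pairs: in the zero-point-corrected energy the same member is lower in 556, the other in none, and the call is too close in 18; this pair was itself counted for the class.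

If a pair is a new one of this class, no correction is applied: the difference in electronic energy is taken over in the zero-point-corrected energy, and eight times out of ten that misses by 0.4 kcal/mol or less; in 556 of the 574 ranked pairs the lower member stays the same; one reaction energy alone shifts by 4.0 kcal/mol in the median, at least double the 0.2 kcal/mol of a difference; the counts compare one setting with the other and give no verdict on the harmonic treatment.

Held against that rule, this pair's difference changes by 0.1 kcal/mol, within the rule's 0.4 kcal/mol; in electronic energy as in the zero-point-corrected energy, the lower reaction energy belongs to the methoxymethyl member.

How often such an estimate holds was counted on some computed cases of the class; for further cases it may hold less often.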